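How high is the barrier for `[CH:3]#[N+:2][CH2-:8].N#C[C:4]1=[CH:1]CCC1>>N#C[C@@:4]12CCC[C@@H:1]1[CH:3]=[N:2][CH2:8]2`, and how far does that number differ from one set of surroundings to the next?

Two new bonds have to be made here, C3-C1 and C8-C4, and no bond breaks outright. What gives way is the double bond in the ring: C1-C4 drops to a single bond. Start with the open partner, a chain of three atoms. C3 carries one hydrogen and is joined to N2 by a triple bond. N2 bears a formal plus charge. C8 is a methylene end with a formal minus charge, joined to N2 by a single bond.

Now the ring partner. It is a five-membered carbon ring with one double bond, between C1 and C4. C4 carries the cyano group, C1 carries one hydrogen, and the remaining three ring atoms are methylene groups.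

Each end of the chain has a ring carbon to go to: C3 bonds to C1 and C8 bonds to C4, in the same step. Follow those two links round and you get a new five-membered ring of C1, C3, N2, C8 and C4, which shares C1-C4 with the original carbon ring. In the product the triple bond of the chain is drawn as a double bond and the formal charges are gone. C3 still carries its hydrogen, and C4 is bonded to four carbons: the cyano carbon, C1, C8 and a ring methylene.

So what does it cost to make these two bonds? Energies are electronic, at B3LYP-D3(BJ)/def2-SVP; the barrier is counted from the complex of the two partners; each number in a solvent rests on single points at the gas-phase geometries and is set against the gas phase; 0.5 kcal/mol or less counts as about the same. For this ring closure the calculation gives a barrier of 7.0 kcal/mol in the gas phase. That step joins C8 to C4, the carbon bearing the cyano group. The conductor-like model lowers the barrier by 1.7 kcal/mol in acetonitrile and lowers it by 0.8 kcal/mol in toluene. The cyano group stays on C4 throughout. SMD lowers the barrier by 1.2 kcal/mol in acetonitrile and lowers it by 0.5 kcal/mol in toluene: the second counts as about the same as in the gas phase. C1 keeps its hydrogen throughout. The conductor-like model and SMD lie within 0.5 kcal/mol of each other in the barrier, for each solvent. By charge is meant the IAO charge. The labelled atoms are C3, N2 and C8 of the chain and C1 and C4 of the ring, and at them C3-C1 and C8-C4 form and C1-C4 drops to a single bond. At the transition state the labelled atoms bear 0.12 e less charge, signs aside, than at the reactant end of the path. Take 100 steps computed alike whose labelled atoms bear over 0.10 e less charge, signs aside, at the transition state: acetonitrile in the conductor-like model lowers the barrier in 31 of them, leaves it about the same in 36 and raises it in 33; this step is among the 31 with the lower barrier; in SMD acetonitrile lowers this step's barrier.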